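`FC(F)(F)[c:5]1[n:2][n:8][n:4](-c2ccoc2)[n:9]1`

Start with what you can read off the drawings, before any calculation. Both molecules have a five-membered ring of four nitrogens and one carbon, and that carbon carries a trifluoromethyl group. Call the carbon C5, and walk round the ring: C5, N2, N8, N4, N9, and back to C5. One member, `FC(F)(F)[c:5]1[n:2][n:8][n:4](-c2ccoc2)[n:9]1`, has a 3-furyl group on N4. The other, `COCn1nnc(C(F)(F)F)n1`, has a methoxymethyl group on the same nitrogen. That is the one change in the pair.

Now look at the reaction of the 3-furyl member: `FC(F)(F)[c:5]1[n:2][n:8][n:4](-c2ccoc2)[n:9]1>>FC(F)(F)[C:5]#[N+:9][N-:4]c1ccoc1.[N:2]#[N:8]`. The methoxymethyl member goes through the same change on the same labels. What breaks? Two ring bonds, C5-N2 and N4-N8. N2 and N8 leave as dinitrogen, and C5, N9 and N4 stay behind as an open chain. You can see, then, that the group we changed sits directly on an atom that loses a bond.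

So what does swapping that group do to the barrier? And what can you find at the two transition states? For the energies, note the convention: unless something else is named, an energy here is an electronic energy at ωB97M-V/def2-TZVP on geometries from B3LYP-D3(BJ)/def2-SVP in the gas phase, and a barrier is counted from the minimum at the reactant end of the path. Here is the barrier: from the methoxymethyl member to the 3-furyl member the barrier in electronic energy above the minimum at the reactant end of the path at ωB97M-V/def2-TZVP//B3LYP-D3(BJ)/def2-SVP in the gas phase goes down by 3.0 kcal/mol, from 50.9 kcal/mol to 47.9 kcal/mol.

Now to the transition states. For these, bond orders are Wiberg bond orders in the IAO basis and charges are IAO charges, at B3LYP-D3(BJ)/def2-SVP. Begin with N4-N8, the bond on the nitrogen that carries the group, then go across the ring to C5-N2. How far has each of them come in the two members? The two members are about the same in the share of its change in bond order that C5-N2 has made, the share of its change in bond order that N4-N8 has made and the charge on C5, all at the transition state. Where on the path do the two saddle points lie? In the calculation, the transition state is late in both members.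

What about N4 itself, the atom that holds the changed group? The charge on N4 at the transition state of the 3-furyl member, -0.15 e, is more positive than that at the transition state of the methoxymethyl member, -0.19 e. And the pair of atoms on their way out? For N8 and N2, the 3-furyl member has a charge of -0.01 e on N8 at the transition state of the 3-furyl member and a charge of 0.00 e on N2. For the same two atoms, the methoxymethyl member has a charge of -0.03 e on N8 at the transition state of the methoxymethyl member and a charge of -0.02 e on N2.

Where does the step end? The reaction energy in electronic energy between the minima at the two ends of the path at ωB97M-V/def2-TZVP//B3LYP-D3(BJ)/def2-SVP in the gas phase for the 3-furyl member, 20.8 kcal/mol, is lower than that for the methoxymethyl member, 23.6 kcal/mol.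

One more question for you: what do the barriers look like with the method that produced the geometries? The 3-furyl member has a barrier of 39.4 kcal/mol in electronic energy above the minimum at the reactant end of the path at B3LYP-D3(BJ)/def2-SVP in the gas phase for the 3-furyl member. The methoxymethyl member has a barrier of 43.3 kcal/mol in electronic energy above the minimum at the reactant end of the path at B3LYP-D3(BJ)/def2-SVP in the gas phase for the methoxymethyl member.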